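On seeing `C[C:9]1=[C:1](C2CCC2)[CH2:6][S:8](=O)(=O)[CH2:2]1>>C[C:9]([C:1](C1CCC1)=[CH2:6])=[CH2:2].O=[S:8]=O`, the forecaster reasoned that the sulfone ring should open into a conjugated diene with the loss of sulfur dioxide.

The step drawn here, read from left to right, is a cheletropic loss of sulfur dioxide from a 3-sulfolene to a diene.

What does the drawing itself offer? The reactant is a five-membered ring with a sulfone in it. S8 is joined to the two methylene carbons C6 and C2, and it carries two oxygens. C1 bears the cyclobutyl group and C9 bears the methyl group. C6-S8 and C2-S8 break. C1-C9 drops to a single bond, while C6-C1 and C9-C2 each rise to a double bond.

How high should the barrier be? The forecaster reasoned that the whole barrier would be the cost of stretching two carbon-sulfur bonds. That cost should start to be repaid once the diene conjugation and the free sulfur dioxide emerge. It expected this ring to need moderate heating. The forecaster expected the two alkyl groups to lower that climb slightly. Its guess would therefore sit just under the value for moderate heating.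

How long should the two carbon-sulfur bonds grow? The forecaster reasoned that two simple alkyl groups would leave the bonds nearly alike. Each bond should have to stretch until the diene is established. The forecaster pictured the cyclobutyl group on C1 as the larger neighbour, which should make C6-S8 a touch longer than C2-S8 at the transition state.

Where on the path should the transition state stand? The forecaster judged the reaction close to thermoneutral in free energy. That should place the transition state midway, neither early nor late.

Now to the calculation, and to the saddle point itself. The calculation locates it with a single imaginary frequency of 298i cm-1, and along the path the bonds change in one stage.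

How high is the climb? Energies are given in free energy (low modes after Grimme, 1 atm) at ωB97M-V/def2-TZVP//B3LYP-D3(BJ)/def2-SVP in the gas phase, unless something else is named, and a barrier is counted from the minimum at the reactant end of the path. With the saddle point and the minima on both sides kept as optimised at B3LYP-D3(BJ)/def2-SVP, the barrier in free energy (low modes after Grimme, 1 atm) above the minimum at the reactant end of the path in the gas phase comes to 18.5 kcal/mol at B3LYP-D3(BJ)/def2-SVP, 28.4 kcal/mol at M06-2X/6-31G(d), 26.1 kcal/mol at PBE0-D3(BJ)/def2-SVP, 28.6 kcal/mol at ωB97X-D/6-311+G(d,p) and 33.1 kcal/mol at ωB97M-V/def2-TZVP. The blind forecast of 29.0 kcal/mol for the barrier in free energy (low modes after Grimme, 1 atm) above the minimum at the reactant end of the path at ωB97M-V/def2-TZVP//B3LYP-D3(BJ)/def2-SVP in the gas phase lies 4.1 kcal/mol under the calculated value.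

How long are the two carbon-sulfur bonds? The optimised ring starts with C6-S8 measuring 1.83 Å at the reactant end of the path and C2-S8 measuring 1.83 Å. The saddle point has C6-S8 measuring 2.15 Å at the transition state. The forecast of 2.44 Å for C6-S8 is 0.29 Å longer than the calculated value. On the other side of the ring the structure has C2-S8 measuring 2.42 Å. The forecast of 2.40 Å for C2-S8 is 0.02 Å shorter than the calculated value and counts as a hit. The guess that C6-S8 would be a touch longer than C2-S8 does not hold: C6-S8 is the shorter of the two at this saddle point.

What do the atoms at those bonds carry? By bond order is meant the Wiberg bond order in the IAO basis, by charge the IAO charge, at B3LYP-D3(BJ)/def2-SVP. The optimised ring has S8 with a charge of 1.93 e at the reactant end of the path, C6 with a charge of -0.45 e and C2 with a charge of -0.45 e. The saddle point has S8 with a charge of 1.52 e at the transition state, C6 with a charge of -0.36 e and C2 with a charge of -0.31 e.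

How far along the path does the saddle point stand? The two bonds to sulfur appear there as C6-S8 with a bond order of 0.45 and C2-S8 with a bond order of 0.30. The carbon frame shows C6-C1 with a bond order of 1.30, C9-C2 with a bond order of 1.41 and C1-C9 with a bond order of 1.41. C6-S8 has covered 44% of the way to its product bond order, and C2-S8 has covered 61% of the way to its product bond order. The two breaking bonds have made 52% of their change in bond order on average. The blind forecast that the transition state would be central holds: this is a central transition state.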